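Follow the reaction `CC[C:2]#[N+:9][N-:4]c1ccccc1.CO[C:7]#[CH:8]>>CC[c:2]1[n:9][n:4](-c2ccccc2)[cH:8][c:7]1OC` from its reactant end to its product end, and state where the transition state lies and how high it stands.

Two new bonds have to be made, C2-C7 and N4-C8, and the drawing shows none that has to be broken outright. C2-N9 and C7-C8, each drawn as a triple bond on the left, appear as ring bonds on the right.

Two molecules stand on the left. In `CC[C:2]#[N+:9][N-:4]c1ccccc1` a chain of three atoms runs from C2, which carries the ethyl group, through N9, which carries the formal positive charge, to N4, which carries the formal negative charge and the phenyl group. In `CO[C:7]#[CH:8]` C7 carries the methoxy group and C8 carries the hydrogen atom. C2 and N4 are the two ends of the chain, and C7 and C8 are the two ends of the alkyne unit. Each new bond joins one end of the chain to one end of the alkyne unit: C2 goes to C7, and N4 goes to C8. Read round the new ring, the atoms run C2, N9, N4, C8, C7 and back to C2, which places the methoxy-bearing C7 next to the ethyl-bearing C2. The product `CCc1nn(-c2ccccc2)cc1OC` holds a five-membered ring.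

As drawn, from left to right, this step is a 1,3-dipolar cycloaddition of a nitrile imine to an alkyne.

To speak of C2-C7 and N4-C8 along the way, a measure for bonds is needed. By bond order is meant the Wiberg bond order in the IAO basis. The heights along the way need a reference as well. The setting, unless another is named: electronic energy, B3LYP-D3(BJ)/def2-SVP, the gas phase, with a barrier measured from the complex of the two partners. With both in hand, the path can be read from the reactant end. Along the path the bonds change in one stage.

Where on the way does the transition state lie? 17% of the stretch of the path in which the bonds change lies before the transition state.

How high does it stand? The calculation has a barrier that comes to 9.1 kcal/mol in electronic energy above the complex of the two partners at B3LYP-D3(BJ)/def2-SVP in the gas phase. Beside it stands a barrier that comes to 11.4 kcal/mol in electronic energy above the complex of the two partners at ωB97M-V/def2-TZVP//B3LYP-D3(BJ)/def2-SVP in the gas phase.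

How far have the two forming bonds changed at that saddle point? At the transition state the two forming bonds stand, on average, at 15% of their change in bond order; under 40% counts as early and over 60% as late, so it is early; the per cent of the stretch measures something else, the place on the way.

Where do C2-C7 and N4-C8 stand once the energy has passed its top? 26% of the way along the stretch of the path in which the bonds change, the electronic energy at B3LYP-D3(BJ)/def2-SVP in the gas phase lies 7.6 kcal/mol above the complex of the two partners; C2-C7 measures 2.10 Å (bond order 0.38), N4-C8 measures 2.52 Å (0.25).

And where do C2-C7 and N4-C8 stand near the far side of that stretch? 98% of the way along that stretch, the energy lies at -78.9 kcal/mol; C2-C7 measures 1.45 Å (bond order 1.16), N4-C8 measures 1.49 Å (1.10). The point at 98% of that stretch is not the path's end: its energy stands 26.8 kcal/mol above the minimum at the product end of the path. The step as a whole has a -105.7 kcal/mol reaction energy in electronic energy between the minima at the two ends of the path at B3LYP-D3(BJ)/def2-SVP in the gas phase.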